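`COC(=O)[C:6]1=[CH:2][C@H:4]2CC[C@@H:9]1[O:3][C:8]2=O`

We begin with what the drawing gives us. A methyl ester group sits on C6, and C6 carries the double bond to C2. C6 is also joined to the bridgehead C9, which holds the ring oxygen O3. The other bridgehead, C4, is joined to C2 and to the carbonyl carbon C8. Two methylene groups link C4 and C9. Let us write the whole step on the board: `COC(=O)[C:6]1=[CH:2][C@H:4]2CC[C@@H:9]1[O:3][C:8]2=O>>COC(=O)[C:6]1=[CH:9]CC[CH:4]=[CH:2]1.O=[C:8]=[O:3]`.

As drawn, from left to right, this step is a retro-Diels-Alder loss of carbon dioxide from the bicyclic adduct of a 2-pyrone and an alkene.

Reading the two sides against each other, C4-C8 breaks and C9-O3 breaks. C2-C6 drops to a single bond. C6-C9 rises to a double bond, C4-C2 rises to a double bond, and O3-C8 rises to a double bond as well. What leaves is `O=C=O`, and what stays is the diene `COC(=O)[C:6]1=[CH:9]CC[CH:4]=[CH:2]1`, with the ester group still on C6.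

From these structures the forecaster expected a concerted fragmentation. It reasoned that the ester group should stabilise the transition state and the product. The forecaster thought that the barrier should reflect the breaking of C4-C8 and C9-O3. It also reasoned that opening the bridge and forming carbon dioxide should make the step downhill.

Now we ask how high the climb is. Before we put an energy on the board, we fix the terms: the level is ωB97M-V/def2-TZVP//B3LYP-D3(BJ)/def2-SVP in the gas phase, the energies are given in electronic energy and a barrier is counted from the reactant at its lowest located minimum, unless something else is named. The calculation gives a barrier of 38.6 kcal/mol above the reactant at its lowest located minimum, in electronic energy at ωB97M-V/def2-TZVP//B3LYP-D3(BJ)/def2-SVP in the gas phase. The blind forecast of 33.0 kcal/mol for the barrier in electronic energy above the reactant at its lowest located minimum at ωB97M-V/def2-TZVP//B3LYP-D3(BJ)/def2-SVP in the gas phase lies 5.6 kcal/mol under the calculated value.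

Where else can the count start? Next we try the other starting point, and here we have a barrier of 38.6 kcal/mol above the minimum at the reactant end of the path, in electronic energy at ωB97M-V/def2-TZVP//B3LYP-D3(BJ)/def2-SVP in the gas phase.

Now we keep the structures and change the method: on the geometries optimised at B3LYP-D3(BJ)/def2-SVP, the saddle point's and those of the minima on both sides, the barrier in electronic energy above the reactant at its lowest located minimum in the gas phase comes to 32.1 kcal/mol at B3LYP-D3(BJ)/def2-SVP, 29.8 kcal/mol at B3LYP-D3(BJ)/def2-TZVP, 35.8 kcal/mol at PBE0-D3(BJ)/def2-TZVP, 37.1 kcal/mol at ωB97X-D/def2-TZVP and 38.6 kcal/mol at ωB97M-V/def2-TZVP. We can take the shifts one at a time. To start with, in electronic energy in the gas phase, the change from B3LYP-D3(BJ)/def2-SVP to B3LYP-D3(BJ)/def2-TZVP//B3LYP-D3(BJ)/def2-SVP lowers the barrier, counted from the reactant at its lowest located minimum, by 2.3 kcal/mol. Then, in electronic energy in the gas phase, the change from B3LYP-D3(BJ)/def2-SVP to PBE0-D3(BJ)/def2-TZVP//B3LYP-D3(BJ)/def2-SVP raises the barrier, counted from the reactant at its lowest located minimum, by 3.7 kcal/mol. Finally, in electronic energy in the gas phase, the change from B3LYP-D3(BJ)/def2-SVP to ωB97X-D/def2-TZVP//B3LYP-D3(BJ)/def2-SVP raises the barrier, counted from the reactant at its lowest located minimum, by 5.0 kcal/mol.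

Where does the step lead? The path ends with a reaction energy that comes to -5.1 kcal/mol between the minima at the two ends of the path, in electronic energy at ωB97M-V/def2-TZVP//B3LYP-D3(BJ)/def2-SVP in the gas phase. We also note a reaction energy that comes to -7.9 kcal/mol between the minima at the two ends of the path, in electronic energy at B3LYP-D3(BJ)/def2-SVP in the gas phase. The final pair of molecules shows a reaction energy that comes to -1.4 kcal/mol between the separate, relaxed molecules of the two sides, in electronic energy at ωB97M-V/def2-TZVP//B3LYP-D3(BJ)/def2-SVP in the gas phase. The blind forecast of -15.0 kcal/mol for the reaction energy in electronic energy between the separate, relaxed molecules of the two sides at ωB97M-V/def2-TZVP//B3LYP-D3(BJ)/def2-SVP in the gas phase lies 13.6 kcal/mol under the calculated value.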